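`CS(=O)(=O)/[CH:7]=[CH:3]/C.C[C:9](=[O:4])[O:5][OH:1]>>CS(=O)(=O)[C@H:7]1[C@H:3](C)[O:1]1.C[C:9]([OH:4])=[O:5]`

`CS(=O)(=O)/[CH:7]=[CH:3]/C.FC(F)(F)[C:9](=[O:4])[O:5][OH:1]>>CS(=O)(=O)[C@H:7]1[C@H:3](C)[O:1]1.FC(F)(F)[C:9]([OH:4])=[O:5]`

The pair shown is made of two reactions of a single class: from left to right as drawn, an epoxidation of an alkene by a peracid (the Prilezhaev reaction) each time.

In both reactions the left-hand side holds one alkene, with the double bond C3-C7, a methylsulfonyl group on C7 and a methyl group on C3, and beside it a peracid. The peracid of the methyl member is peracetic acid; that of the trifluoromethyl member is trifluoroperacetic acid. The right-hand side of both holds one epoxide and a carboxylic acid: acetic acid in the methyl member, trifluoroacetic acid in the trifluoromethyl member. The epoxide is a three-membered ring.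

For both members the account of the bonds runs alike. The outer peroxide oxygen, O1, gains two new bonds, C3-O1 and C7-O1, and C3-C7 drops to a single bond. O1-O5 breaks, and O1-H1 breaks as well. H1-O4 forms on what is the carbonyl oxygen of the peracid. C9-O4 drops to a single bond, and O5-C9 rises to a double bond.

The one group that is changed is the group on C9: a methyl group in the methyl member, a trifluoromethyl group in the trifluoromethyl member. On the left-hand side it sits on C9 of the peracid, on the right-hand side on C9 of the acid, each time directly on the atom whose bonds to O4 and O5 change. C3 and C7 are further off: on each side they stand in the other molecule.

For both members the reaction energy is taken between the separate, relaxed molecules of the two sides, right-hand side less left-hand side; only the kind of energy changes; level and medium stay B3LYP-D3(BJ)/def2-SVP and the gas phase; which member has the lower, that is the more negative, reaction energy is said only for differences above 1.0 kcal/mol; reactants and products keep the structures optimised at B3LYP-D3(BJ)/def2-SVP, where their harmonic frequencies are computed as well; in the zero-point-corrected energy each molecule's electronic energy is raised by the zero-point energy of its harmonic vibrations.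

For the reaction energy in electronic energy the calculation returns -48.1 kcal/mol for the methyl member and -51.6 kcal/mol for the trifluoromethyl member; the trifluoromethyl member's reaction energy is the lower of the two, by 3.5 kcal/mol.

In the zero-point-corrected energy the reaction energy of the methyl member is -46.9 kcal/mol and that of the trifluoromethyl member -50.3 kcal/mol, so that the trifluoromethyl member lies 3.4 kcal/mol lower.

The trifluoromethyl member's reaction energy less the methyl member's equals the energy of an exchange on paper, in which the trifluoromethyl member's reaction runs forwards and the methyl member's backwards.

On going from electronic energy to the zero-point-corrected energy the reaction energy of the methyl member shifts by +1.2 kcal/mol, the one of the trifluoromethyl member by +1.3 kcal/mol; the difference between the two changes by 0.1 kcal/mol, from -3.5 kcal/mol to -3.4 kcal/mol.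

For this class the count runs over 570 pairs, which draw on 412 reactions: a pair's difference changes by a median of 0.1 kcal/mol, against 1.5 kcal/mol for a reaction energy alone, both as sizes; in eight pairs out of ten the change is 0.2 kcal/mol or less; 314 pairs can be ranked in electronic energy, and in the zero-point-corrected energy the ranking is unchanged in 288, reversed in none and lost, as too close, in 26; that count includes this pair.

Given a further pair from this class, the difference in electronic energy serves as the estimate in the zero-point-corrected energy, to within 0.2 kcal/mol eight times out of ten; of the 314 ranked pairs the ranking survives in 288; for a single reaction energy the median shift is 1.5 kcal/mol, two times the difference's 0.1 kcal/mol or more; agreement between the two settings is counted; the accuracy of the harmonic treatment is a separate matter.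

This pair's own difference changes by 0.1 kcal/mol between the two settings, within the rule's 0.2 kcal/mol; in electronic energy as in the zero-point-corrected energy, the lower reaction energy belongs to the trifluoromethyl member.

How often such an estimate holds was counted on some computed cases of the class; for further cases it may hold less often.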